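`C[C:4]#[CH:3].C1CCC([S:1][OH:9])C1>>C[C:4](=[CH2:3])[S@:1](C1CCCC1)=[O:9]`

`C[C:4]#[CH:3].c1cc([S:1][OH:9])ccn1>>C[C:4](=[CH2:3])[S@:1](c1ccncc1)=[O:9]`

The pair shown is made of two reactions of a single class: each time, from left to right as drawn, a syn addition of a sulfenic acid to an alkyne over five centres, giving the vinyl sulfoxide.

A single group separates the two reactions: the cyclopentyl member has a cyclopentyl group on S1, and the 4-pyridyl member has a 4-pyridyl group there. The left-hand side of each reaction holds two molecules. One is the alkyne propyne, with C3 as its terminal carbon and C4 as the carbon that bears the methyl group. The other is a sulfenic acid, in which S1 is bonded to the varied group and to O9, and O9 is bonded to H9. The right-hand side holds one molecule, the vinyl sulfoxide. Its new bonds are C3-H9 and C4-S1, and O9-H9 is lost. C3-C4 is a triple bond on the left-hand side and a double bond on the right-hand side. The sulfur-oxygen bond is drawn single on the left-hand side and double on the right-hand side. On both sides the varied group sits directly on S1, an atom whose bonds change. The cyclopentyl group is attached through a carbon of a saturated five-membered ring, the 4-pyridyl group through the carbon opposite the nitrogen of a six-membered ring.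

For both members the reaction energy is taken between the separate, relaxed molecules of the two sides, right-hand side less left-hand side; what is compared throughout is the electronic reaction energy in the gas phase; lower means further towards the negative; at 1.0 kcal/mol or less apart, two reaction energies are too close to call; the four numbers rest on the structures optimised at B3LYP-D3(BJ)/def2-SVP.

Taken at M06-2X/def2-TZVP, the reaction energy is -28.2 kcal/mol in the cyclopentyl member's case and -24.1 kcal/mol in the 4-pyridyl member's: a difference of 4.1 kcal/mol, and the cyclopentyl member lies lower.

The cyclopentyl member has a reaction energy of -30.9 kcal/mol at ωB97M-V/def2-TZVP, the 4-pyridyl member one of -27.6 kcal/mol; the cyclopentyl member's reaction energy is the lower of the two, by 3.3 kcal/mol.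

On paper, the 4-pyridyl member's reaction forwards and the cyclopentyl member's backwards add up to an exchange, whose energy is the 4-pyridyl member's reaction energy less the cyclopentyl member's.

On going from M06-2X/def2-TZVP to ωB97M-V/def2-TZVP the reaction energy of the cyclopentyl member shifts by -2.7 kcal/mol, the one of the 4-pyridyl member by -3.5 kcal/mol: the difference goes from +4.1 kcal/mol to +3.3 kcal/mol, a change of 0.8 kcal/mol.

In this class, where 279 pairs of 200 reactions are counted, 0.2 kcal/mol is the median size of a difference's change, 2.9 kcal/mol that of a reaction energy's shift; in eight pairs out of ten the change is 0.7 kcal/mol or less; 184 pairs can be ranked at M06-2X/def2-TZVP, and at ωB97M-V/def2-TZVP the ranking is unchanged in 170, reversed in none and lost, as too close, in 14; this pair was itself counted for the class.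

Looking ahead to the next pair of this class, estimate the difference at ωB97M-V/def2-TZVP by the one at M06-2X/def2-TZVP; eight times out of ten the two lie within 0.7 kcal/mol; of the 184 ranked pairs the ranking survives in 170; a difference changes by 0.2 kcal/mol in the median, a reaction energy on its own shifts by 2.9 kcal/mol: at least twice as much; the 0.7 kcal/mol reflects how the differences scatter, not how accurate either level is.

The rule, applied to this pair, misses by 0.8 kcal/mol, outside the 0.7 kcal/mol allowed; the cyclopentyl member stays the lower member, at M06-2X/def2-TZVP and at ωB97M-V/def2-TZVP.

How often such an estimate holds was counted on some computed cases of the class; for further cases it may hold less often.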